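`COC[N+:4]([B-:8](F)(F)[CH2:6][CH:9]=[CH2:1])=[CH2:2]`

Note to self, the ring: at the saddle point of this step the reacting atoms C1, C9, C6, B8, N4 and C2 form a ring of six, and its shape is a chair, meaning these six lie roughly as in the chair form of cyclohexane, not as in its boat form. The step as drawn, left to right: `COC[N+:4]([B-:8](F)(F)[CH2:6][CH:9]=[CH2:1])=[CH2:2]>>COC[N:4]([B:8](F)F)[CH2:2][CH2:1][CH:9]=[CH2:6]`.

Read the left side. B8 carries two fluorines and an allyl chain attached through C6, with the double bond drawn between C9 and C1. B8 is also bonded to N4, and N4 holds a methoxymethyl group and a double bond to the methylene end C2. Formal charges: plus on N4, minus on B8. Now the right side. C1 is bonded to C2, B8 keeps its two fluorines and N4 but has lost the chain, both formal charges are gone, and the double bond stands between C9 and C6. So C1-C2 forms, C6-B8 breaks, C9-C6 rises to a double bond, C1-C9 drops to a single bond and N4-C2 drops to a single bond.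

As drawn, from left to right, this step is a transfer of the allyl group from boron to the imine carbon within the adduct of an allylborane with an imine, over a ring of six, giving an aminoborane.

The saddle point and the minima on both sides were optimised at B3LYP-D3(BJ)/def2-SVP in gas phase, and every other level in these notes is a single point on those structures. The open questions are plain ones. How high is the barrier over this chair? How much energy separates the two ends of the step? And how far do those two numbers differ from level to level, with the structures held fixed?

What follows is electronic energy at B3LYP-D3(BJ)/def2-SVP in the gas phase, with each barrier counted from the reactant at its lowest located minimum, wherever nothing else is named. Over this saddle point the calculation finds a 4.5 kcal/mol barrier above the reactant at its lowest located minimum, in electronic energy at B3LYP-D3(BJ)/def2-SVP in the gas phase. Between the two ends of the step lies a reaction energy of -26.4 kcal/mol between the reactant and the product, each at its lowest located minimum, in electronic energy at B3LYP-D3(BJ)/def2-SVP in the gas phase. Those are the reference values for every shift below.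

Now the other levels, one at a time, starting with the one that keeps the functional and swaps the basis set: B3LYP-D3(BJ)/6-31G(d). That single point yields a 3.8 kcal/mol barrier above the reactant at its lowest located minimum, in electronic energy at B3LYP-D3(BJ)/6-31G(d)//B3LYP-D3(BJ)/def2-SVP in the gas phase. From B3LYP-D3(BJ)/def2-SVP to B3LYP-D3(BJ)/6-31G(d)//B3LYP-D3(BJ)/def2-SVP the barrier, counted from the reactant at its lowest located minimum, moves by 0.7 kcal/mol: the two values count as about the same; both barriers are in electronic energy in the gas phase. For the two ends of the step, this single point has a reaction energy of -27.3 kcal/mol between the reactant and the product, each at its lowest located minimum, in electronic energy at B3LYP-D3(BJ)/6-31G(d)//B3LYP-D3(BJ)/def2-SVP in the gas phase.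

Next, a change of functional and basis set in one go: M06-2X/def2-TZVP. Its single point on the saddle point gives a 6.8 kcal/mol barrier above the reactant at its lowest located minimum, in electronic energy at M06-2X/def2-TZVP//B3LYP-D3(BJ)/def2-SVP in the gas phase. From B3LYP-D3(BJ)/def2-SVP to M06-2X/def2-TZVP//B3LYP-D3(BJ)/def2-SVP the barrier, counted from the reactant at its lowest located minimum, rises by 2.3 kcal/mol; both barriers are in electronic energy in the gas phase. Its number for the ends of the step is a reaction energy of -27.7 kcal/mol between the reactant and the product, each at its lowest located minimum, in electronic energy at M06-2X/def2-TZVP//B3LYP-D3(BJ)/def2-SVP in the gas phase.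

The remaining level, ωB97X-D/def2-TZVP, shares that basis set and has a functional of its own. For the ends of the step, its single point has a reaction energy of -28.9 kcal/mol between the reactant and the product, each at its lowest located minimum, in electronic energy at ωB97X-D/def2-TZVP//B3LYP-D3(BJ)/def2-SVP in the gas phase. Over the saddle point comes a 7.2 kcal/mol barrier above the reactant at its lowest located minimum, in electronic energy at ωB97X-D/def2-TZVP//B3LYP-D3(BJ)/def2-SVP in the gas phase. From B3LYP-D3(BJ)/def2-SVP to ωB97X-D/def2-TZVP//B3LYP-D3(BJ)/def2-SVP the barrier, counted from the reactant at its lowest located minimum, rises by 2.7 kcal/mol; both barriers are in electronic energy in the gas phase.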